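Let us start with what stands on the board. The reactant is `C1CC1/[CH:4]=[CH:2]/[CH2:5][O:3][CH:6]=[CH2:8]`. A three-membered carbon ring hangs on C4, and C4 is doubly bonded to C2 with the trans arrangement as drawn. C2 carries the methylene C5, C5 is bonded to the ether oxygen O3, and on the other side of O3 sits a vinyl group made of C6 and the terminal methylene C8. The product is `C1CC1[C@@H:4]([CH2:8][CH:6]=[O:3])[CH:2]=[CH2:5]`. There C4 has become a saturated stereocentre that bears the three-membered ring, a vinyl group and the chain that ends in the aldehyde.

We list the bonds. C8-C4 forms. O3-C5 breaks. C6-O3 rises to a double bond and so gives the aldehyde group. C5-C2 rises to a double bond. C8-C6 drops to a single bond, and C2-C4 drops to a single bond. The reacting atoms form a ring of six atoms at the transition state, and its shape is a chair.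

What would one say with the structures alone in hand? The forecaster reasoned that the cyclopropyl group would stabilise partial positive or radical character on the neighbouring carbon. It thought that C4 would carry some such character while the carbon-oxygen bond loosens. From this the forecaster expected the breaking of the carbon-oxygen bond to run ahead of the making of the carbon-carbon bond. It expected a single transition state with both bond changes in one stage, and it expected no intermediate. The forecaster judged that the transition state would sit near the middle of the path, since the forming bond should still be long while the breaking one should be only partly gone. For the height of the climb, the forecaster reasoned that the cyclopropyl group should trim the value of an unsubstituted allyl vinyl ether a little.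

Now we walk the path, and we fix our conventions on the way. For the energies, barriers are counted from the minimum at the reactant end of the path; unless something else is named they are given in electronic energy, in the gas phase, at B3LYP-D3(BJ)/def2-SVP. For the electronic bookkeeping, charges are IAO charges and bond orders are Wiberg bond orders in the IAO basis.

We stop on the reactant side of the top and look at the two ends of the six-atom ring, the ether bond on one side and the gap between the two carbon termini on the other: 27% into the stretch of the path in which the bonds change, the electronic energy at B3LYP-D3(BJ)/def2-SVP in the gas phase stands at 23.8 kcal/mol above the minimum at the reactant end of the path; C8-C4 is 2.51 Å long (bond order 0.16), O3-C5 is 1.80 Å long (0.59).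

Where is the top? The transition state lies at 41% of the stretch of the path in which the bonds change. At that top the calculation gives a barrier in electronic energy above the minimum at the reactant end of the path at B3LYP-D3(BJ)/def2-SVP in the gas phase that comes to 26.3 kcal/mol. Single-point energies on the same geometries yield a barrier in electronic energy above the minimum at the reactant end of the path at ωB97M-V/def2-TZVP//B3LYP-D3(BJ)/def2-SVP in the gas phase that comes to 31.6 kcal/mol. On the height of the climb, the blind forecast of 26.0 kcal/mol for the barrier in electronic energy above the minimum at the reactant end of the path at B3LYP-D3(BJ)/def2-SVP in the gas phase lies 0.3 kcal/mol under the calculated value and counts as a hit.

Next we ask how the two bonds share the work. O3-C5 reaches half of its change at 36% of the stretch of the path in which the bonds change, and C8-C4 reaches half of its change at 56% of that stretch. The blind forecast that O3-C5 would change before C8-C4 along the path holds: along the path O3-C5 changes before C8-C4.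

And the place of the saddle point among the bond changes? The forecast that the transition state would be central holds: judged by how far the bond changes have come, the transition state is central.

Then we go to the product end and look at the same two distances again, now with the aldehyde and the new vinyl group in mind: 97% into the stretch of the path in which the bonds change, the electronic energy at B3LYP-D3(BJ)/def2-SVP in the gas phase stands at 0.9 kcal/mol below the minimum at the reactant end of the path; C8-C4 is 1.68 Å long (bond order 0.89), O3-C5 is 2.46 Å long (0.04).

One question remains, whether anything interrupts the walk between the two ends: the blind forecast that the path would run in one stage holds: the path runs in one stage.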